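Notes on one tetrazole step. The forecaster could see the structures, the bonds that change, the level, the medium and what was asked; it could see no number from the calculation.

Here is the step as drawn, with the labels I use below: `C[n:4]1[n:7][n:6][c:3](-c2ccccc2Br)[n:8]1>>C[N-:4][N+:8]#[C:3]c1ccccc1Br.[N:7]#[N:6]`. The step drawn here, read from left to right, is a loss of dinitrogen from a 2,5-disubstituted tetrazole to a nitrile imine.

Left side first. The ring has five atoms, one carbon and four nitrogens. C3 carries the bromine-bearing phenyl group and N4 carries the methyl group. N8 stands between C3 and N4, and the other side of the ring is N6 and N7, with N6 joined to C3 and N7 joined to N4. On the right side, N6 and N7 have left as dinitrogen. C3-N6 and N4-N7 break. The open chain keeps N8 bonded to both C3 and N4, with a formal positive charge on N8 and a formal negative charge on N4. What remains is a chain of one carbon and two nitrogens, with the aryl group at one end and the methyl group at the other.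

What should this cost? The forecaster reasoned that dinitrogen would be the main gain of the step. It thought the price would be the stabilization lost by the ring and a high-energy dipole left behind. The forecaster guessed its figure for the barrier from that balance of gain and price. At the transition state both breaking bonds should be well stretched. The forecaster reasoned that C3-N6 would be the stiffer bond and would stretch somewhat more than N4-N7. It argued that the cleavage of C3-N6 would free the developing triple bond between C3 and N8. The forecaster assumed the step would be uphill in enthalpy. The forecaster pictured the fragments barely held together at the saddle point, with the dinitrogen unit already close to its final geometry. The forecaster concluded that the transition state would be late and would resemble the products.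

Now for the calculation. The level is ωB97M-V/def2-TZVP//B3LYP-D3(BJ)/def2-SVP in the gas phase and the energies are given in free energy (harmonic, 1 M), unless something else is named; a barrier is counted from the minimum at the reactant end of the path. The calculation gives a barrier of 46.1 kcal/mol in free energy (harmonic, 1 M) above the minimum at the reactant end of the path at ωB97M-V/def2-TZVP//B3LYP-D3(BJ)/def2-SVP in the gas phase. The blind forecast of 41.0 kcal/mol for the barrier in free energy (harmonic, 1 M) above the minimum at the reactant end of the path at ωB97M-V/def2-TZVP//B3LYP-D3(BJ)/def2-SVP in the gas phase was 5.1 kcal/mol too low. Next comes a reaction energy in free energy (harmonic, 1 M) between the minima at the two ends of the path at ωB97M-V/def2-TZVP//B3LYP-D3(BJ)/def2-SVP in the gas phase that comes to 14.4 kcal/mol. The path has a single stage.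

Then the geometry, bond by bond. The carbon-nitrogen ring bond starts from a C3-N6 distance of 1.37 Å at the reactant end of the path and reaches a C3-N6 distance of 1.81 Å at the transition state. The forecast of 2.08 Å for C3-N6 was 0.27 Å too long. The nitrogen-nitrogen ring bond starts from an N4-N7 distance of 1.33 Å at the reactant end of the path and reaches an N4-N7 distance of 2.13 Å at the transition state. The forecast of 1.98 Å for N4-N7 was 0.15 Å too short, which counts as a hit. The guess that C3-N6 would stretch more than N4-N7 does not hold: at the transition state N4-N7 has lengthened more.

Next, the bonding at that point. The charges are IAO charges and the bond orders are of Wiberg's kind, in the IAO basis, at B3LYP-D3(BJ)/def2-SVP. The two breaking bonds carry a C3-N6 bond order of 0.52 at the transition state and an N4-N7 bond order of 0.34. The bonds that stay on in the fragments carry a C3-N8 bond order of 1.84 and an N7-N6 bond order of 2.50. For the charges, N4 carries a charge of 0.15 e on N4 at the reactant end of the path, and then a charge of -0.16 e on N4 at the transition state. N6 carries a charge of -0.22 e on N6 at the reactant end of the path, and then a charge of -0.07 e on N6 at the transition state. The motion across the saddle point comes with a single imaginary frequency of 416i cm-1. C3-N6 makes up 79% of the stretching of the two breaking bonds in the imaginary mode, and N4-N7 makes up 21% of the stretching of the two breaking bonds in the imaginary mode.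

How far has each breaking bond come? C3-N6 has covered 61% of the way to its product bond order at the transition state, and N4-N7 has covered 74% of the way to its product bond order. On average the two breaking bonds stand at 67% of their change in bond order. The blind forecast that the transition state would be late holds: the transition state is late.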